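Look at the reaction as drawn, `O=C(C[CH2:6][N+:4]#[C-:2])C(F)(F)F>>O=C(C[CH2:6][C:2]#[N:4])C(F)(F)F`, and begin at the reacting atoms. What sits on C6? It is a methylene carbon with two hydrogens, bonded on one side to N4 and on the other to another methylene group. N4 carries a formal plus charge and C2 a formal minus charge, and these two atoms make up the terminal isocyano group, with C2 bonded to N4 alone.

As drawn, from left to right, this step is a rearrangement of an isocyanide to a nitrile.

What is the reactant, then? You have a ketone: its carbonyl carbon lies two bonds from C6 and bears a trifluoromethyl group on its other side. And the product? It is a trifluoromethyl ketone too, with a cyano group at the end of the chain. There, C2 is triple-bonded to N4, and neither atom carries a formal charge. Which bonds change? C6-C2 forms, a new carbon-carbon bond. C6-N4 breaks, and this is the bond that held the isocyano group to the chain. On the product side, C2 stands between C6 and N4, and N4 is the terminal atom, bonded to C2 alone.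

A reaction energy is the difference between the reactant and the product, each at its lowest located minimum; the energies are electronic, in the gas phase; both levels are run on one set of geometries, from B3LYP-D3(BJ)/def2-SVP. This step's reaction energy reads -20.4 kcal/mol at B3LYP-D3(BJ)/def2-SVP and -20.8 kcal/mol at ωB97M-V/def2-TZVP: the reaction energy shifts by -0.4 kcal/mol. Within the class, over 192 counted steps, shifts run from -0.6 kcal/mol to -0.3 kcal/mol in eight cases of ten, with a median of -0.5 kcal/mol; among those counted, this step lies inside that span. Given a further step of the class, take 0.5 kcal/mol off the value at B3LYP-D3(BJ)/def2-SVP, and the result estimates that step's reaction energy at ωB97M-V/def2-TZVP; 0.2 kcal/mol is the margin (how far that span reaches from its median); the margin is on the shift between the two levels alone, not on how accurate either level is. Applied to this step, the rule turns -20.4 kcal/mol into -20.9 kcal/mol (less 0.5 kcal/mol), where ωB97M-V/def2-TZVP gives -20.8 kcal/mol; the two values lie 0.1 kcal/mol apart, inside the margin.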